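Let us begin with what the two paths share, and that is the molecule on the board: `C[C@@H]1C(=O)C=C1c1cccc(C#N)c1`, a four-membered ring with a ketone carbonyl in it. We want the atoms by name, so here it is again with its labels: `C[C@@H:4]1[C:2](=O)[CH:6]=[C:3]1c1cccc(C#N)c1`. C2 is the carbonyl carbon. C6 carries one hydrogen and is joined to C3 by the ring double bond. C3 carries the cyanophenyl group. C4 carries the methyl group and one hydrogen, and it closes the ring by its link to C2.

Now we open the ring, and we write the whole change out: `C[C@@H:4]1[C:2](=O)[CH:6]=[C:3]1c1cccc(C#N)c1>>C/[CH:4]=[C:3](/c1cccc(C#N)c1)[CH:6]=[C:2]=O`. One bond breaks, and that is C2-C4. Look at what the drawing does to the rest. C2-C6 rises to a double bond, which gives the ketene at one end of the new open chain. C6-C3 drops to a single bond. C3-C4 rises to a double bond, and that is the new alkene. The cyano group and the methyl group stay as they were, as far as the drawing goes.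

Every one of these changes is the same on both paths, so the bonds cannot name the fork. The product can. One path leads to the E-alkene, `C/[CH:4]=[C:3](\[CH:6]=[C:2]=O)c1cccc(C#N)c1`, and the other to the Z-alkene, `C/[CH:4]=[C:3](/[CH:6]=[C:2]=O)c1cccc(C#N)c1`. The two drawings part at the arrangement about the C3-C4 double bond.

That leaves us some open questions. How far has the breaking bond come at each saddle point? How high is each barrier? And what, if anything, sets the two transition states apart?

We turn to the breaking bond, and the bond orders are of Wiberg's kind, in the IAO basis, at B3LYP-D3(BJ)/def2-SVP. We walk up the E-alkene path, and C2-C4 has covered 58% of the way to its product bond order at the E-alkene transition state. We do the same on the rival path, where C2-C4 has covered 56% of the way to its product bond order at the Z-alkene transition state. Where does that place the saddle points along the reaction? The transition state is central in both paths.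

Now for the heights, and we agree on the convention here: the level is ωB97M-V/def2-TZVP//B3LYP-D3(BJ)/def2-SVP in the gas phase and the energies are given in electronic energy, unless something else is named; a barrier is counted from the reactant at its lowest located minimum. With both paths on the board, from the E-alkene path to the Z-alkene path the barrier in electronic energy above the reactant at its lowest located minimum at ωB97M-V/def2-TZVP//B3LYP-D3(BJ)/def2-SVP in the gas phase goes down by 3.4 kcal/mol, from 31.1 kcal/mol to 27.7 kcal/mol. Of the two, the calculation reports that the Z-alkene path is favoured over the E-alkene path, of the paths computed.

Can we read a difference off the breaking bond at the two saddle points? The share of its change in bond order that C2-C4 has made at the E-alkene transition state, 58%, and that at the Z-alkene transition state, 56%, are about the same.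

And what about the products, set against the reactant? The reaction energy in electronic energy between the reactant and the product, each at its lowest located minimum at ωB97M-V/def2-TZVP//B3LYP-D3(BJ)/def2-SVP in the gas phase on the E-alkene path, 0.7 kcal/mol, and that on the Z-alkene path, 0.9 kcal/mol, are about the same.

What does the pair of barriers look like with the method that gave us the geometries? The barrier in electronic energy above the reactant at its lowest located minimum at B3LYP-D3(BJ)/def2-SVP in the gas phase on the E-alkene path, 28.2 kcal/mol, is higher than that on the Z-alkene path, 24.8 kcal/mol.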